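`CC[N+:8](=[CH2:4])[O-:2].COC[N:3]=[CH2:1]`

We begin with the left side of the board. N8 carries an ethyl group, the oxygen O2 and a methylene end, C4; it is formally positive, and O2 is formally negative. N3 carries a methoxymethyl group and is double-bonded to another methylene end, C1. The whole step as drawn is `CC[N+:8](=[CH2:4])[O-:2].COC[N:3]=[CH2:1]>>CC[N:8]1[CH2:4][CH2:1][N:3](COC)[O:2]1`. To keep our names straight, partner A is `[CH2:4]=[N+:8]([O-:2])CC`, which bears O2, C4 and N8, and partner B is `[CH2:1]=[N:3]COC`, which bears C1 and N3.

The step drawn here, read from left to right, is a 1,3-dipolar cycloaddition of a nitrone to an imine. This way round is one of two ways in which these two partners could add; calculation alone does not settle which way such partners take in an experiment.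

Now we compare the two sides of the drawing. C4-C1 forms and O2-N3 forms, so a ring closes. C4-N8 drops to a single bond, and C1-N3 drops to a single bond. What do we want to ask? How long are the two new bonds at the transition state? Which has come further? Which partner gives up charge, what does it cost to bend each partner into shape, and how high is the barrier?

We take the geometry and the bonding in turn, and the bond orders are of Wiberg's kind, in the IAO basis and the charges are IAO charges, at B3LYP-D3(BJ)/def2-SVP. This transition state is exo, and the optimised structure has 1.88 Å for C4-C1 and 2.23 Å for O2-N3 at the transition state. In the finished ring we find C4-C1 measuring 1.55 Å at the product end of the path and O2-N3 measuring 1.53 Å. The new bonds show a bond order of 0.57 for C4-C1 at the transition state and a bond order of 0.31 for O2-N3. The two double bonds of the drawing stand at a bond order of 1.24 for C4-N8 and a bond order of 1.44 for C1-N3.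

How far has each new bond travelled? C4-C1 has made 58% of its change in bond order, and O2-N3 has made 36% of its change in bond order. At the transition state, C4-C1 is further along than O2-N3. The calculation assigns the pair a synchronicity of 0.77 at the transition state. The transition state is central, and the path has a single stage.

Which way does the charge go? Partner A has given up 0.10 e of charge at the transition state, and partner B has taken up 0.10 e of charge at the transition state.

We turn to energies. The level is ωB97M-V/def2-TZVP//B3LYP-D3(BJ)/def2-SVP in the gas phase, the energies are given in free energy (harmonic, 1 atm) and a barrier is counted from the complex of the two partners, unless something else is named. Between the frontier orbitals, the gap from the HOMO of partner B to the LUMO of partner A at B3LYP-D3(BJ)/def2-SVP, 6.2 eV, is larger than the gap from the HOMO of partner A to the LUMO of partner B at B3LYP-D3(BJ)/def2-SVP, 5.8 eV. What about the cost of bending? The electronic distortion energy of partner B at B3LYP-D3(BJ)/def2-SVP in the gas phase, 12.9 kcal/mol, is smaller than that of partner A, 18.1 kcal/mol. Bringing in the attraction between the bent partners, the 18.1 kcal/mol of electronic energy to distort partner A, the 12.9 kcal/mol of electronic energy to distort partner B and the electronic interaction energy of -18.1 kcal/mol between them add up to the barrier of 12.9 kcal/mol in electronic energy above the separated molecules at B3LYP-D3(BJ)/def2-SVP in the gas phase.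

How high is the climb from the complex? The computed step has a barrier that comes to 29.4 kcal/mol in free energy (harmonic, 1 atm) above the complex of the two partners at ωB97M-V/def2-TZVP//B3LYP-D3(BJ)/def2-SVP in the gas phase. Where does it end? The ring stands at the close of the path with a reaction energy that comes to 9.3 kcal/mol in free energy (harmonic, 1 atm) between the minima at the two ends of the path at ωB97M-V/def2-TZVP//B3LYP-D3(BJ)/def2-SVP in the gas phase.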